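`F[C:5]F.C[C:8](C=O)=[CH2:4]`

Two bonds have to be made here, C5-C4 and C5-C8, in `F[C:5]F.C[C:8](C=O)=[CH2:4]>>C[C@:8]1(C=O)[C:5](F)(F)[CH2:4]1`. The step drawn here, read from left to right, is an addition of a singlet carbene to an alkene (cyclopropanation). Partner A is `F[C:5]F`, which bears C5, and partner B is `[CH2:4]=[C:8](C)C=O`, which bears C4 and C8.

Nothing has to break outright, but C4-C8 drops to a single bond. C5 carries two fluorine atoms and has to reach both ends of that double bond. The two ends differ: C8 carries a methyl group and the aldehyde group, while C4 is a methylene end. The product holds a three-membered ring. With such different ends, does C5 reach both carbons at one pace, or does one contact run ahead? And how far along the path does the saddle point come?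

The transition state has the s-cis shape, with the oxygen of the non-reacting carbonyl group on the same side of its bond to C8 as the double bond C4-C8. The optimised structure has C5-C4 at 2.13 Å and C5-C8 at 2.68 Å at the transition state. The finished ring has C5-C4 measuring 1.47 Å at the product end of the path and C5-C8 measuring 1.51 Å.

To judge progress, bond orders help, and the bond orders are of Wiberg's kind, in the IAO basis and the charges are IAO charges, at B3LYP-D3(BJ)/def2-SVP. At the saddle point the calculation finds a C5-C4 bond order of 0.33 at the transition state and a C5-C8 bond order of 0.21. The original double bond stands at a C4-C8 bond order of 1.55. C5-C4 stands at 31% of its change in bond order, and C5-C8 stands at 21% of its change in bond order. Along the path C5-C8 lags behind C5-C4. This is an early transition state, and the path has a single stage.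

Which partner gives electrons on the way there? Partner B has given up 0.06 e of charge at the transition state, and partner A has taken up 0.06 e of charge at the transition state.

Now for the energies, and unless the sentence names something else, read every energy as electronic energy at ωB97M-V/def2-TZVP on geometries from B3LYP-D3(BJ)/def2-SVP in the gas phase and every barrier as measured from the complex of the two partners. What does it cost to bend each partner into shape? The electronic distortion energy of partner A at B3LYP-D3(BJ)/def2-SVP in the gas phase, 0.4 kcal/mol, is smaller than that of partner B, 5.9 kcal/mol. Against that bill stands an electronic interaction energy of -4.9 kcal/mol between the two distorted partners at the transition state at B3LYP-D3(BJ)/def2-SVP in the gas phase.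

How high is the climb for the whole step? In the calculation, the barrier in electronic energy above the complex of the two partners in the gas phase, always with the saddle point and the minima on both sides as optimised at B3LYP-D3(BJ)/def2-SVP, comes to 2.3 kcal/mol at B3LYP-D3(BJ)/def2-SVP, 1.8 kcal/mol at B3LYP-D3(BJ)/6-31G(d), 4.3 kcal/mol at M06-2X/6-31G(d), 1.2 kcal/mol at PBE0-D3(BJ)/def2-SVP and 7.1 kcal/mol at ωB97M-V/def2-TZVP.

And where does the step end? The ring comes out with a reaction energy that comes to -47.7 kcal/mol between the minima at the two ends of the path, in electronic energy at ωB97M-V/def2-TZVP//B3LYP-D3(BJ)/def2-SVP in the gas phase.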